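`C[Se@@:7](=[O:4])[C:9](C)(C)[CH:8](C(F)F)C(F)F`

The ring to hold in mind has five atoms at the saddle point, Se7, O4, H8, C8 and C9, and it belongs to this step: `C[Se@@:7](=[O:4])[C:9](C)(C)[CH:8](C(F)F)C(F)F>>C[Se:7][OH:4].C[C:9](C)=[C:8](C(F)F)C(F)F`. As drawn, from left to right, this step is a selenoxide syn elimination.

Reading the left side: Se7 carries a methyl group, a double bond to O4 and a single bond to C9. C9 has two methyl groups and is joined to C8, and C8 holds two difluoromethyl groups and H8. On the right side, Se7 still has its methyl group, O4 is bonded to Se7 and the former H8, and C9 and C8 share a double bond. That gives three drawn changes: H8-O4 forms, H8-C8 breaks and C9-Se7 breaks. Se7-O4 drops to a single bond, and C8-C9 rises to a double bond.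

The saddle point and the minima on both sides were optimised at B3LYP-D3(BJ)/def2-SVP, and every other level here is a single point on those geometries. Questions for later me: how high is the barrier at the geometry's own level? How far does that number differ at each of the other levels? And what does each level give for the reaction energy? Convention for these notes: the setting, unless another is named: electronic energy, B3LYP-D3(BJ)/def2-SVP, the gas phase, with a barrier measured from the reactant at its lowest located minimum.

Shifts come before barriers, in an order taken from the names of the levels. The opening pair shares its basis set with the geometry's own level, one functional after the other. Taking them in turn, from B3LYP-D3(BJ)/def2-SVP to PBE0-D3(BJ)/def2-SVP//B3LYP-D3(BJ)/def2-SVP the barrier, counted from the reactant at its lowest located minimum, moves by 0.5 kcal/mol: the two values count as about the same; both barriers are in electronic energy in the gas phase. On that same basis set, from B3LYP-D3(BJ)/def2-SVP to ωB97X-D/def2-SVP//B3LYP-D3(BJ)/def2-SVP the barrier, counted from the reactant at its lowest located minimum, rises by 3.9 kcal/mol; both barriers are in electronic energy in the gas phase. With that functional kept and the basis set changed, from B3LYP-D3(BJ)/def2-SVP to ωB97X-D/def2-TZVP//B3LYP-D3(BJ)/def2-SVP the barrier, counted from the reactant at its lowest located minimum, rises by 6.4 kcal/mol; both barriers are in electronic energy in the gas phase. The last level keeps that second basis set and brings in another functional: from B3LYP-D3(BJ)/def2-SVP to M06-2X/def2-TZVP//B3LYP-D3(BJ)/def2-SVP the barrier, counted from the reactant at its lowest located minimum, rises by 5.9 kcal/mol; both barriers are in electronic energy in the gas phase.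

Now the barriers themselves, in the same order, with the geometry's own level at the head. The series opens with a barrier of 12.7 kcal/mol at B3LYP-D3(BJ)/def2-SVP in the gas phase, in electronic energy, above the reactant at its lowest located minimum. Next stands a barrier of 13.2 kcal/mol at PBE0-D3(BJ)/def2-SVP//B3LYP-D3(BJ)/def2-SVP in the gas phase, in electronic energy, above the reactant at its lowest located minimum. Then comes a barrier of 16.6 kcal/mol at ωB97X-D/def2-SVP//B3LYP-D3(BJ)/def2-SVP in the gas phase, in electronic energy, above the reactant at its lowest located minimum. The change of basis set brings a barrier of 19.1 kcal/mol at ωB97X-D/def2-TZVP//B3LYP-D3(BJ)/def2-SVP in the gas phase, in electronic energy, above the reactant at its lowest located minimum. The series closes on a barrier of 18.6 kcal/mol at M06-2X/def2-TZVP//B3LYP-D3(BJ)/def2-SVP in the gas phase, in electronic energy, above the reactant at its lowest located minimum.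

Now the reaction energies, with the two products set against the reactant, in that order again. The step opens this series with a 2.2 kcal/mol reaction energy at B3LYP-D3(BJ)/def2-SVP in the gas phase, in electronic energy, between the separate, relaxed molecules of the two sides. Next stands a 4.8 kcal/mol reaction energy at PBE0-D3(BJ)/def2-SVP//B3LYP-D3(BJ)/def2-SVP in the gas phase, in electronic energy, between the separate, relaxed molecules of the two sides. Then comes a 0.9 kcal/mol reaction energy at ωB97X-D/def2-SVP//B3LYP-D3(BJ)/def2-SVP in the gas phase, in electronic energy, between the separate, relaxed molecules of the two sides. The change of basis set brings a -1.6 kcal/mol reaction energy at ωB97X-D/def2-TZVP//B3LYP-D3(BJ)/def2-SVP in the gas phase, in electronic energy, between the separate, relaxed molecules of the two sides. The notes close on a -1.6 kcal/mol reaction energy at M06-2X/def2-TZVP//B3LYP-D3(BJ)/def2-SVP in the gas phase, in electronic energy, between the separate, relaxed molecules of the two sides.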